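`O=[N+]([O-])[C@H:9]1[CH2:4][C:6](c2ccccc2)=[N:1]1`

A nitro group sits on C9 and a phenyl group on C6, and these two are the only substituents on the ring of `O=[N+]([O-])[C@H:9]1[CH2:4][C:6](c2ccccc2)=[N:1]1`. C4, bonded to both of these carbons, is a methylene carrying two hydrogens. N1, also bonded to both, carries no group at all. C9 bears one hydrogen beside its nitro group and is the one stereocentre of the molecule. The ring has four members, three carbons and one nitrogen, and it holds one double bond, drawn between the phenyl-bearing carbon and the nitrogen. The nitro-bearing carbon is therefore saturated and attached directly to that nitrogen.

The ring opens at a single bond: C4-C9 breaks. In the same step, C4-C6 rises to a double bond, N1-C9 rises to a double bond, and C6-N1 drops to a single bond. The bonds to hydrogen and those inside the nitro and phenyl groups stay as drawn.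

The product, `O=[N+]([O-])/[CH:9]=[N:1]\[C:6](c1ccccc1)=[CH2:4]`, is an open chain in which two double bonds are joined through a single bond, with nitrogen as an inner member of the chain. Each group stays on its own atom. C9 keeps its hydrogen and its nitro group and now forms one end of the chain, doubly bonded to nitrogen. C6 keeps the phenyl group and stands at the inner position of the carbon-carbon double bond. C4 is the other end, a methylene with its two hydrogens. The stereocentre at C9 is gone, and the new double bond at that carbon is drawn with the nitro group and C6 on the same side.

35 reactions that we have computed ourselves make up a card of this reaction's class: each, as drawn, a four-electron ring opening of a 1-azetine, each with a path that joins its two ends; all of them are computed here along the path that forms the new stereogenic double bond in the (Z) form, start from a 2-methoxy-1-azetine with a group at position 4, a 2-phenyl-1-azetine with a group at position 4, a 4-methyl-1-azetine with a group at position 2 or a 1-azetine with a group at position 3, and have 11 to 15 non-hydrogen atoms in all. The level is ωB97M-V/def2-TZVP//B3LYP-D3(BJ)/def2-SVP in the gas phase, the energies are electronic, and a barrier counts from the minimum at the reactant end of the path. The card's barriers have a median of 41.9 kcal/mol; eight of ten lie between 37.4 kcal/mol and 43.8 kcal/mol. As an estimate for a member left out, the median of the others has a mean absolute error of 1.8 kcal/mol; for 69% of the members it lies within two kcal/mol. This reaction's own estimate, made without it, is 42.0 kcal/mol. The calculation gives a barrier of 39.4 kcal/mol. Among the card's barriers this one lies inside the span that holds eight of ten. The estimate came out 2.6 kcal/mol too high, a miss larger than the card's mean error of 1.8 kcal/mol. At the saddle point, C4-C9: between 2.15 Å and 2.23 Å in eight of ten of the card's reactions, 2.16 Å by the card's estimate, 2.15 Å in the calculation. Judged by how far the bond changes have come, the transition state is central.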